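The reaction as drawn is `c1(C(F)(F)F)nc2sc(NC[CH:7]=[CH2:2])nn2c(=O)c1.[N+:9]([O-:4])#[C:5]C1CCCCC1>>[O:4]1[N:9]=[C:5]([CH2:2][C@@H:7]1CNc1sc2nc(C(F)(F)F)cc(n2n1)=O)C1CCCCC1`. The reaction is a cycloaddition of a nitrile oxide to a terminal alkene. In the substrate an amino nitrogen joins a fused bicyclic heterocycle, which bears a ring carbonyl and a trifluoromethyl group, to a methylene group. That methylene group carries the alkene carbons C7 and C2, and C2 is the terminal methylene end. In the cyclohexyl nitrile oxide the atoms C5, N9 and O4 form a chain, and the cyclohexyl ring stands on C5. As drawn, C2 and C7 share a double bond in the reactants, and C5 and N9 share a triple bond. In the product C2-C5 and C7-O4 are new bonds, C2-C7 drops to a single bond and C5-N9 drops to a double bond. The product carries a new five-membered ring.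

The forecaster was given the drawings, the bonds that change, the method and what was asked, and no number. The forecaster judged the alkene essentially unactivated. It reasoned that the electron-poor fused heterocycle lay too far away to polarise the double bond much. The forecaster thought that the allylic nitrogen should have only a slight effect. It reasoned from the intrinsic electronic barrier of an alkyl nitrile oxide and a simple terminal alkene. The forecaster argued that dispersion contact within so large and polarisable a system should lower the transition state against separated molecules. Attraction between the amine hydrogen and the dipole oxygen, or to the fused ring, might lower it further. For the geometry the forecaster expected C2-C5 to be the shorter of the two forming bonds. It reasoned that this would be so because carbon-carbon overlap should dominate the frontier interaction. C7-O4 was expected to be the longer despite the smaller radius of oxygen, and the substituted carbon should slightly hinder its approach.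

OrbMol v2 (a neural network potential) gave the structures and energies. The potential was trained to match ωB97M-V with def2-TZVPD. Geometries and energies both include a correction from a small network taught on similar steps at the potential's target DFT level. Energies are gas-phase electronic energy, measured from the separated molecules. For the addition of the nitrile oxide to the alkene the calculation arrives at a barrier of 5.1 kcal/mol. The blind guess of 10.0 kcal/mol for the barrier lies 4.9 kcal/mol over the calculated value. Between the two sides of the equation stands an energy of reaction of -57.0 kcal/mol between the isolated, relaxed molecules of the two sides. The new bonds of the product show a C2-C5 separation of 1.51 Å in the path's last minimum and C7-O4 at 1.44 Å at the end of the path. A single starting conformer stands behind the barrier.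

GFN2-xTB supplied both the charges and the Wiberg bond orders. The two new contacts carry a C2-C5 bond order of 0.27 at the transition state and a C7-O4 bond order of 0.17. Alongside them stand a C2-C7 bond order of 1.70, a C5-N9 bond order of 2.12 and an N9-O4 bond order of 1.34. Between the partners, the substrate has given up electron density at the saddle point, and the cyclohexyl nitrile oxide has taken up electron density at the saddle point. The contact between the two carbons comes with C2-C5 measuring 2.14 Å at the saddle. The guess of 2.25 Å for C2-C5 is 0.11 Å longer than the calculated value. On the oxygen side the geometry has a C7-O4 separation of 2.35 Å at the saddle point. The forecast of 2.40 Å for C7-O4 is 0.05 Å longer than the calculated value. Not drawn is a hydrogen bond at the start and at the transition state, from a hydrogen on nitrogen of the substrate to O4.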